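On seeing `c12c(nn[nH]2)cc(C(NC[C@@H]2N(C[CH:6]=[CH2:5])CCC2)=O)c(O)c1.C1CCC([C:8]#[N+:2][O-:1])CC1>>c12[nH]nnc1cc(c(c2)O)C(NC[C@H]1CCCN1C[C@@H:6]1[O:1][N:2]=[C:8]([CH2:5]1)C1CCCCC1)=O`, the forecaster thought of a single step in which both new bonds form and no intermediate appears. The forecaster had the drawings, the changing bonds, the method and what was asked, and no number. As drawn, the step is a cycloaddition of a nitrile oxide to a terminal alkene.

On the left, C5 and C6 are the two alkene carbons of the substrate. C5 is the terminal carbon, and C6 is joined through a methylene group to a ring nitrogen. In the cyclohexyl nitrile oxide, C8 carries the cyclohexyl group and is triply bonded to N2, which bears O1. C5-C8 and C6-O1 are the new bonds of the product. In the product, C5-C6 is a single bond and C8-N2 a double bond.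

The forecaster pictured an early transition state with the two new bonds unequal. The forecaster reasoned that C5-C8 should be the shorter one because it pictured the terminal carbon as accessible and the overlap at C8 as strong. The forecaster argued that C6-O1 should be longer, partly because it thought the substituted carbon more hindered. For the barrier, the forecaster reasoned from simple alkyl nitrile oxides adding to unactivated alkenes. The forecaster judged this alkene to be of that plain kind, with the ring amine offering only a mild inductive effect. The forecaster reasoned that a framework holding a hydroxy group, an amide, a triazole ring and a basic amine could make dispersion and electrostatic contact with the polarized dipole. The forecaster concluded that such contact should bring the barrier below that of the simple alkyl cases.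

Both energies and geometries come from OrbMol v2 (a neural network potential). The potential approximates ωB97M-V/def2-TZVPD. A small network trained on similar steps at the potential's target DFT level corrected geometries and energies alike. In what follows, energies are gas-phase electronic energy, measured from the isolated molecules. For the overall step the calculation yields a reaction energy that comes to -54.3 kcal/mol, between the separated, relaxed molecules of both sides. The climb comes out as an activation barrier of 8.1 kcal/mol. The blind forecast of 10.0 kcal/mol for the barrier turned out 1.9 kcal/mol too high. The barrier is that of one initial conformer.

The new ring has a C5-C8 separation of 1.51 Å in the path's last minimum and C6-O1 at 1.44 Å at the end of the path. Charges and Wiberg bond orders were taken from GFN2-xTB. The alkene and nitrile oxide bonds come out with a C5-C6 bond order of 1.70 at the saddle point, a C8-N2 bond order of 2.12 and an N2-O1 bond order of 1.36. The new bonds have a C5-C8 bond order of 0.26 and a C6-O1 bond order of 0.19. The optimised structure places C5-C8 at 2.18 Å at the saddle. The forecast of 2.25 Å for C5-C8 proved 0.07 Å too long. The carbon-oxygen contact appears as C6-O1 at 2.28 Å at the saddle. The guess of 2.40 Å for C6-O1 proved 0.12 Å too long.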